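On seeing `CCC(=O)[C:6]1=[CH:8][CH:3]=[CH:1][CH2:5][S:9]1>>CCC(=O)[C:6](/[CH:8]=[CH:3]\[CH:1]=[CH2:5])=[S:9]`, the forecaster thought at once of the oxygen counterpart of this ring. As drawn, from left to right, this step is a six-electron ring opening of a 2H-thiopyran, in which the bond from sulfur to the saturated ring carbon breaks, to an open-chain thiocarbonyl compound with a cis middle double bond.

The drawing gives the starting point. Six atoms make up the ring: S9, C6, C8, C3, C1 and C5. Sulfur is bonded to C6, a carbon of one ring double bond, and to C5, the saturated methylene carbon. The second ring double bond joins C3 and C1. The side chain on C6 is a ketone carrying an ethyl group. One bond breaks, S9-C5. In the drawn product, S9-C6, C5-C1 and C3-C8 rise to double bonds, while C1-C3 and C8-C6 drop to single bonds. C5 ends as the methylene end of a diene, and the ketone stands next to the new carbon-sulfur double bond.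

The forecaster reasoned that the ketone would conjugate with that new double bond and lower the barrier somewhat. It reasoned that the new double bond would be a weak one beside the single bond given up. The opening should then run noticeably uphill, with a barrier above that of the oxygen ring. The forecaster judged that the methylene end would offer no help beyond simple conjugation into the diene. The forecaster concluded that these effects would balance in one estimate for the barrier.

The forecaster argued that a large sulfur atom with long bonds would need S9-C5 stretched well past its resting length before the electrons could shift. An uphill opening should push the transition state toward the product. The forecaster thought the spread-out electron shift would still keep the transition state central.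

Take the breaking bond, where the calculation has S9-C5 at 1.83 Å at the reactant end of the path and S9-C5 at 2.62 Å at the transition state. The forecast of 2.40 Å for S9-C5 was 0.22 Å too short.

Energies come next: energies are given in electronic energy at PBE0-D3(BJ)/def2-TZVP//B3LYP-D3(BJ)/def2-SVP in the gas phase and a barrier is counted from the reactant at its lowest located minimum, unless something else is named. With the saddle point and the minima on both sides kept as optimised at B3LYP-D3(BJ)/def2-SVP, the barrier in electronic energy above the reactant at its lowest located minimum in the gas phase comes to 26.2 kcal/mol at B3LYP-D3(BJ)/def2-SVP, 26.8 kcal/mol at B3LYP/6-31G(d), 32.4 kcal/mol at M06-2X/6-31G(d), 30.9 kcal/mol at ωB97X-D/6-311+G(d,p) and 31.3 kcal/mol at PBE0-D3(BJ)/def2-TZVP. The blind forecast of 30.0 kcal/mol for the barrier in electronic energy above the reactant at its lowest located minimum at PBE0-D3(BJ)/def2-TZVP//B3LYP-D3(BJ)/def2-SVP in the gas phase was 1.3 kcal/mol too low, which counts as a hit.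

The surrounding medium is a separate question. At B3LYP-D3(BJ)/def2-SVP, in electronic energy, the SMD (solvation model based on density) continuum model of acetonitrile in place of the gas phase moves the barrier, counted from the reactant at its lowest located minimum, by 0.6 kcal/mol: the two values count as about the same. At B3LYP-D3(BJ)/def2-SVP, in electronic energy, the SMD (solvation model based on density) continuum model of toluene in place of the gas phase moves the barrier, counted from the reactant at its lowest located minimum, by 0.3 kcal/mol: the two values count as about the same. Between the two ends of the step, the calculation places a 23.5 kcal/mol reaction energy at PBE0-D3(BJ)/def2-TZVP//B3LYP-D3(BJ)/def2-SVP in the gas phase, in electronic energy, between the reactant and the product, each at its lowest located minimum.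

That leaves the look of the saddle point itself. For this question, bond orders are Wiberg bond orders in the IAO basis and charges are IAO charges, at B3LYP-D3(BJ)/def2-SVP. The ring at the saddle point has an S9-C5 bond order of 0.31 at the transition state, along with an S9-C6 bond order of 1.52 and a C5-C1 bond order of 1.58. Around the other side of the ring, the optimised structure has a C3-C8 bond order of 1.47, a C1-C3 bond order of 1.32 and a C8-C6 bond order of 1.32. The sulfur atom of the breaking bond appears as S9 with a charge of 0.16 e at the reactant end of the path and S9 with a charge of -0.04 e at the transition state. Its carbon partner appears as C5 with a charge of -0.32 e at the reactant end of the path and C5 with a charge of -0.21 e at the transition state. Along the path the bonds change in one stage. For the breaking bond in particular, S9-C5 has covered 76% of the way to its product bond order at the transition state. The blind forecast that the transition state would be central does not hold: this is a late transition state.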